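Exam question: for the step `N#Cc1ccc([N:4]=[N+:8]=[N-:5])cc1.O=C(C(F)(F)F)[CH:1]=[CH2:6]>>N#Cc1ccc([N:4]2[N:8]=[N:5][C@@H:1](C(=O)C(F)(F)F)[CH2:6]2)cc1`, how high is the barrier, and how far does that number differ from level to level?

The ring in which the bonds change has five atoms at the saddle point: N4, N8, N5, C1 and C6. N4 is the azide nitrogen that carries the benzene ring with the cyano group, and N5 is the terminal nitrogen of the azide. C1 is the alkene carbon that bears the carbonyl group with its trifluoromethyl group, and C6 is the methylene end. N4-C6 forms and N5-C1 forms. N4-N8 drops to a single bond, and C6-C1 drops to a single bond as well. As drawn, from left to right, this step is a 1,3-dipolar cycloaddition of an azide to an alkene. The non-reacting carbonyl group on C1 is s-cis at the saddle point, with its oxygen on the same side of its bond to C1 as the double bond C6-C1.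

The saddle point and the minima on both sides were optimised at B3LYP-D3(BJ)/def2-SVP in the gas phase. Every other level is a single point on those geometries. What does each of these levels do to the barrier, and what number does each one give? Unless something else is named, an energy here is an electronic energy at B3LYP-D3(BJ)/def2-SVP in the gas phase and a barrier is counted from the separated molecules.

Begin with the dispersion term. At B3LYP-D3(BJ)/def2-SVP, in electronic energy, the D3(BJ) dispersion term lowers the barrier, counted from the separated molecules, by 6.7 kcal/mol. The next change in the name is the basis set. With B3LYP-D3(BJ)/def2-SVP as the reference, B3LYP/6-31G(d)//B3LYP-D3(BJ)/def2-SVP gives a barrier, counted from the separated molecules, that is 5.6 kcal/mol higher, in electronic energy in the gas phase (this shift includes the effect of dropping the dispersion correction). On that basis set, a change of functional comes next. With B3LYP-D3(BJ)/def2-SVP as the reference, M06-2X/6-31G(d)//B3LYP-D3(BJ)/def2-SVP gives a barrier, counted from the separated molecules, that is 3.3 kcal/mol higher, in electronic energy in the gas phase.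

Those are differences, so what are the barriers themselves, taken in the same order of levels? The geometry's own level gives a 9.2 kcal/mol barrier in electronic energy above the separated molecules at B3LYP-D3(BJ)/def2-SVP in the gas phase. Next comes a 15.9 kcal/mol barrier in electronic energy above the separated molecules at B3LYP/def2-SVP//B3LYP-D3(BJ)/def2-SVP in the gas phase. The change of basis set brings a 14.8 kcal/mol barrier in electronic energy above the separated molecules at B3LYP/6-31G(d)//B3LYP-D3(BJ)/def2-SVP in the gas phase. The change of functional brings a 12.5 kcal/mol barrier in electronic energy above the separated molecules at M06-2X/6-31G(d)//B3LYP-D3(BJ)/def2-SVP in the gas phase.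

Now the other end of the path: where does the product `N#Cc1ccc(N2C[C@H](C(=O)C(F)(F)F)N=N2)cc1` lie relative to the two reactants, level by level? The geometry's own level gives a reaction energy that comes to -25.2 kcal/mol in electronic energy between the separate, relaxed molecules of the two sides at B3LYP-D3(BJ)/def2-SVP in the gas phase. Next comes a reaction energy that comes to -18.9 kcal/mol in electronic energy between the separate, relaxed molecules of the two sides at B3LYP/def2-SVP//B3LYP-D3(BJ)/def2-SVP in the gas phase. The change of basis set brings a reaction energy that comes to -20.3 kcal/mol in electronic energy between the separate, relaxed molecules of the two sides at B3LYP/6-31G(d)//B3LYP-D3(BJ)/def2-SVP in the gas phase. The change of functional brings a reaction energy that comes to -31.8 kcal/mol in electronic energy between the separate, relaxed molecules of the two sides at M06-2X/6-31G(d)//B3LYP-D3(BJ)/def2-SVP in the gas phase. Outside that comparison, ωB97M-V/def2-TZVP, which benchmarks usually find more accurate, gives this step a barrier of 15.1 kcal/mol and a reaction energy of -27.1 kcal/mol on the same geometries.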